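`CS[C:6](=[S:8])[O:3][C@H:2](C)[CH2:7]C(C)C>>CS[C:6]([SH:8])=[O:3].CC(C)/[CH:7]=[CH:2]\C`

`CS[C:6](=[S:8])[O:3][C@@H:2](C)[CH2:7]C#N>>CS[C:6]([SH:8])=[O:3].C/[CH:2]=[CH:7]\C#N`

One class holds both reactions shown: taken from left to right as drawn, either one is a Chugaev elimination.

The single change between the two structures is the group on C2: the isobutyl member carries an isobutyl group there, the cyanomethyl member a cyanomethyl group. On the left-hand side of each reaction stands one molecule, a xanthate ester in which O3 links C2 to the thiocarbonyl carbon C6. On the right-hand side stand two molecules. One is a thioacid, common to both members, with C6 double-bonded to O3 and with the former H7 on S8. The other is an alkene with its double bond between C2 and C7. In both reactions H7-S8 is new, while H7-C7 and C2-O3 are gone. C7-C2 and O3-C6 are single on the left and double on the right; C6-S8 is double on the left and single on the right. The changed group stands on C2 and is joined to it through C7, itself an atom whose bonds change. Beyond C7 the two members part: C7 bears an isopropyl group in the isobutyl member and a cyano group in the cyanomethyl member. On the right-hand side that isopropyl or cyano group stands directly on the alkene carbon C7.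

Neither the level nor the medium changes: each number is a reaction energy at B3LYP-D3(BJ)/def2-SVP in the gas phase; the same structures, optimised at B3LYP-D3(BJ)/def2-SVP, are used for both kinds of energy, and the harmonic frequencies come from that level; which member has the lower, that is the more negative, reaction energy is said only for differences above 1.0 kcal/mol; for both members the reaction energy is taken between the separate, relaxed molecules of the two sides, right-hand side less left-hand side; free energy is meant at 298.15 K, with each molecule as an ideal gas at 1 atm; two product molecules have more free motion than the one reactant had, and only the free energy counts that gain of entropy. In electronic energy, 17.4 kcal/mol is computed as the reaction energy of the isobutyl member, 12.9 kcal/mol as that of the cyanomethyl member; the difference comes to 4.5 kcal/mol, and the lower value belongs to the cyanomethyl member. For the reaction energy in free energy the calculation returns -1.1 kcal/mol for the isobutyl member and -5.1 kcal/mol for the cyanomethyl member, so that the cyanomethyl member lies 4.0 kcal/mol lower. The difference, the cyanomethyl member's reaction energy less the isobutyl member's, is what a formal exchange would cost or give: the cyanomethyl member's reaction forwards together with the isobutyl member's backwards. On going from electronic energy to free energy the reaction energy of the isobutyl member shifts by -18.5 kcal/mol, the one of the cyanomethyl member by -18.0 kcal/mol: the difference goes from -4.5 kcal/mol to -4.0 kcal/mol, a change of 0.5 kcal/mol. Within the class (75 counted pairs from 92 reactions), a reaction energy shifts by 18.4 kcal/mol in the median, a difference by 0.6 kcal/mol (sizes only); eight in ten differences change by 0.9 kcal/mol at most; ranking is possible in electronic energy for 61 pairs: in free energy the ranking comes out the same in 57, opposite in none, too close to call in 4; this pair was itself counted. If the pair is a new one of this class, take the difference in free energy to be its value in electronic energy: within 0.9 kcal/mol of that value eight times out of ten; the lower member stays the lower in 57 of 61 pairs that can be ranked; for a single reaction energy the median shift is 18.4 kcal/mol, two times the difference's 0.6 kcal/mol or more; the counts compare one setting with the other and give no verdict on the harmonic treatment. For this pair the rule is off by 0.5 kcal/mol, a miss within the 0.9 kcal/mol that covers eight pairs in ten; in electronic energy as in free energy, the lower reaction energy belongs to the cyanomethyl member.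

How often such an estimate holds was counted on some computed cases of the class; for further cases it may hold less often.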